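The forecaster had the structures and the list of changing bonds in front of it, and not one number from the calculation. Here is the step as drawn: `[C@@]1(O)(CC(=C(/C(=N/[C@H](CO)C(=O)O)C1)OC)N(CC(O)=O)[C:8](=[O:3])[O:6][C:7]([CH3:4])(C)C)CO>>OC[C@@]1(O)C/C(C(=C(N(CC(O)=O)[C:8]([OH:3])=[O:6])C1)OC)=N\[C@@H](C(=O)O)CO.[C:7](=[CH2:4])(C)C`

The reaction is a loss of isobutene from a tert-butyl carbamate.

In the reactant C8 carries the nitrogen, the carbonyl oxygen O3 and the single-bonded oxygen O6. O6 joins C8 to the tertiary carbon C7. C7 bears three methyl groups, and C4 is one of them, with H4 among its hydrogens. The nitrogen also bears a ring carbon and an arm that ends in a carboxylic acid. In the products O3 carries the former H4, and C7 and C4 are joined by a double bond in isobutene. O3-H4 forms, and O6-C7 and C4-H4 break. C8-O3 turns into a single bond, C8-O6 becomes double and C7-C4 turns into a double bond.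

The forecaster reasoned that O6-C7 would break well ahead of the proton transfer. The forecaster pictured a transition state like a tight ion pair of a tert-butyl cation-like fragment and a carbamate anion-like fragment. The forecaster expected the tertiary centre to stabilise the positive charge well. It reasoned that the nitrogen lone pair should make O3 more basic. The forecaster argued that the acid-bearing arm and the ring would reduce that donation slightly. The forecaster reasoned that nothing in the gas phase would stabilise the charge separation. The forecaster judged that the entropy change should be small. The forecaster expected a great stretch of O6-C7 at the saddle point. The forecaster expected H4 to sit roughly between C4 and O3. It reasoned that a strongly basic oxygen would meet a very acidic hydrogen next to the cation-like centre.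

The source of the coordinates and energies is OrbMol v2, a neural network potential. The potential stands in for ωB97M-V with def2-TZVPD. Electronic energies were corrected by a small network trained on like steps at the potential's target DFT level.

Energies are gas-phase free energy (low modes after Grimme, 298 K, 1 atm), counted from the minimum on the reactant side.

The computation returns a barrier that comes to 35.4 kcal/mol. On that height, the blind forecast of 37.0 kcal/mol for the barrier proved 1.6 kcal/mol too high. A single initial conformer underlies the barrier.

Next comes an energy of reaction of 8.7 kcal/mol between the two end minima, the products lying together as one complex.

Now to the bonds themselves. Bond orders are Wiberg's, computed with GFN2-xTB. The saddle point shows C4-H4 with a bond order of 0.54 in the transition state, O6-C7 with a bond order of 0.19 and O3-H4 with a bond order of 0.28. The same structure has C8-O3 with a bond order of 1.35, C8-O6 with a bond order of 1.45 and C7-C4 with a bond order of 1.37.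

The lengths come last. For the hydrogen on carbon, the optimised structures show C4-H4 at 1.09 Å at the path's start and C4-H4 at 1.26 Å in the transition structure. For the carbon-oxygen bond that breaks, they show O6-C7 of length 1.47 Å at the start of the path and O6-C7 at 2.20 Å in the transition structure.

The forecast of 2.40 Å for O6-C7 turned out 0.20 Å too long.

The hydrogen on oxygen shows O3-H4 of length 0.98 Å at the product end of the path, against O3-H4 at 1.40 Å in the transition state.

The guess of 1.30 Å for O3-H4 lay 0.10 Å too short. The thermal terms stem from the potential without the correction.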